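Read as drawn, the five-membered ring of `C[C:8]1=[C:2](C(F)(F)F)[CH2:1]O[CH2:3]1` carries its trifluoromethyl group on C2 and its methyl group on C8, the two carbons of the ring double bond. C2 is joined to C1 and C8 to C3, and the ring oxygen links C1 with C3. C1 bears H1 and C3 bears H3. The step as drawn runs `C[C:8]1=[C:2](C(F)(F)F)[CH2:1]O[CH2:3]1>>C[c:8]1[c:2](C(F)(F)F)[cH:1]o[cH:3]1.[H][H]`. The step drawn here, read from left to right, is a loss of dihydrogen from a five-membered ring (a 1,4-elimination across the ring). The bond H1-H3 forms, and H1-C1 and C3-H3 break.

The forecaster thought the step would be costly because two hydrogens that start apart would have to reach bonding distance while both carbon-hydrogen bonds were largely broken. It expected the new furan ring to repay only part of that cost. It reasoned that the two carbon-hydrogen distances should already be long while the H1-H3 separation was still beyond its final value, and it concluded that C3-H3 would change before H1-H3. The forecaster judged the overall reaction to be near thermoneutral, and it concluded that the transition state would be central. It reasoned that one cyclic shift of electrons would leave no intermediate and no hidden second phase, and it expected a path in one stage.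

Turning to the calculation, barriers are counted from the minimum at the reactant end of the path; unless something else is named they are given in electronic energy, in the gas phase, at B3LYP-D3(BJ)/def2-SVP. The language of bonds is fixed as well: bond orders are Wiberg bond orders in the IAO basis and charges are IAO charges.

The atoms to watch on the climb are H1 and H3, which sit on C1 and C3 in the ring. At 28% of the stretch of the path in which the bonds change the electronic energy at B3LYP-D3(BJ)/def2-SVP in the gas phase is 48.8 kcal/mol above the minimum at the reactant end of the path, with H1-H3 at 1.21 Å (bond order 0.26), H1-C1 at 1.40 Å (0.62), C3-H3 at 1.41 Å (0.61).

Where does the transition state lie? The transition state lies at 38% of the stretch of the path in which the bonds change. The blind forecast that the transition state would be central holds: the three forming and breaking bonds have made 48% of their change in bond order at the transition state, on average: by that measure (under 40% early, over 60% late) it is central; where it lies on the way, in per cent of the stretch, is another measure.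

On the same geometry, the calculation assigns the saddle point a barrier in electronic energy above the minimum at the reactant end of the path at ωB97M-V/def2-TZVP//B3LYP-D3(BJ)/def2-SVP in the gas phase that comes to 54.7 kcal/mol. For the path itself it gives a barrier in electronic energy above the minimum at the reactant end of the path at B3LYP-D3(BJ)/def2-SVP in the gas phase that comes to 51.8 kcal/mol. The blind forecast of 47.0 kcal/mol for the barrier in electronic energy above the minimum at the reactant end of the path at B3LYP-D3(BJ)/def2-SVP in the gas phase came out 4.8 kcal/mol too low.

Do the bonds change together or one after the other? Along the path C3-H3 and H1-C1 change together. C3-H3 reaches half of its change at 37% of the stretch of the path in which the bonds change. H1-H3 reaches half of its change at 42% of that stretch. The blind forecast that C3-H3 would change before H1-H3 along the path stays open: the calculation does not settle it.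

Now the shape of the path. The forecast that the path would run in one stage holds: the path has a single stage.

The bonds to read now are H1-C1 and C3-H3, with H1-H3 beside them. At 72% of the stretch of the path in which the bonds change the electronic energy at B3LYP-D3(BJ)/def2-SVP in the gas phase is 36.8 kcal/mol above the minimum at the reactant end of the path, with H1-H3 at 0.79 Å (bond order 0.84), H1-C1 at 1.87 Å (0.11), C3-H3 at 1.87 Å (0.11). The point at 72% of that stretch is not the path's end: its energy stands 25.2 kcal/mol above the minimum at the product end of the path. The step carries an 11.6 kcal/mol reaction energy in electronic energy between the minima at the two ends of the path at B3LYP-D3(BJ)/def2-SVP in the gas phase. At this level the reaction is further uphill than the forecaster's guess of near thermoneutral.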